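Start with what the drawing itself can vouch for: `C[C@H:1]1[CH:8]=[C:6](C2CCC2)[CH2:3][C:9](=O)[O:7]1>>C/[CH:1]=[CH:8]/[C:6](C1CCC1)=[CH2:3].O=[C:9]=[O:7]`. The ring has six atoms. C1 carries the methyl group and is bonded to the ring oxygen O7, C6 carries the cyclobutyl group, C8 lies between C1 and C6, and C3 is the ring methylene between C6 and the carbonyl carbon C9. What has to change? C1-O7 and C3-C9 break, C3-C6 and C8-C1 each rise to a double bond, O7-C9 rises to a double bond, and C6-C8 drops to a single bond. As drawn, from left to right, this step is a retro-hetero-Diels-Alder loss of carbon dioxide from a 3,6-dihydro-2-pyranone to a diene.

What could one guess from that alone? The forecaster pictured a single, fairly symmetric pericyclic transition state with both ring bonds stretching simultaneously. The forecaster reasoned that the cyclobutyl group on C6 and the methyl group on C1 would trim the barrier slightly. For the overall energy, the forecaster argued that carbon dioxide and the conjugated diene would outweigh the two single bonds lost, and that the products would lie beneath the reactant.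

A sceptic asks next what any number refers to. What follows is electronic energy at ωB97M-V/def2-TZVP on geometries from B3LYP-D3(BJ)/def2-SVP in the gas phase wherever nothing else is named, with each barrier counted from the reactant at its lowest located minimum. The climb to the saddle point comes to a barrier in electronic energy above the reactant at its lowest located minimum at ωB97M-V/def2-TZVP//B3LYP-D3(BJ)/def2-SVP in the gas phase that comes to 38.4 kcal/mol. The blind forecast of 34.0 kcal/mol for the barrier in electronic energy above the reactant at its lowest located minimum at ωB97M-V/def2-TZVP//B3LYP-D3(BJ)/def2-SVP in the gas phase came out 4.4 kcal/mol too low.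

Is that the only figure worth quoting? Zero-point energy is the next thing to include. The calculation then reports a barrier in electronic energy with zero-point energy above the reactant at its lowest located minimum at ωB97M-V/def2-TZVP//B3LYP-D3(BJ)/def2-SVP in the gas phase that comes to 36.0 kcal/mol. What about thermal enthalpy? The figure becomes a barrier in enthalpy above the reactant at its lowest located minimum at ωB97M-V/def2-TZVP//B3LYP-D3(BJ)/def2-SVP in the gas phase that comes to 36.2 kcal/mol. And with entropy included, every mode harmonic? Here the saddle point stands at a barrier in free energy (harmonic, 1 atm) above the reactant at its lowest located minimum at ωB97M-V/def2-TZVP//B3LYP-D3(BJ)/def2-SVP in the gas phase that comes to 36.1 kcal/mol. Can the low modes be trusted as harmonic? Their separate treatment yields a barrier in free energy (low modes after Grimme, 1 atm) above the reactant at its lowest located minimum at ωB97M-V/def2-TZVP//B3LYP-D3(BJ)/def2-SVP in the gas phase that comes to 35.9 kcal/mol.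

One convention is still open. The standard state of a dissolved species is a unit molar concentration, in place of the standard pressure of a gas. Under that convention stand a barrier in free energy (harmonic, 1 M) above the reactant at its lowest located minimum at ωB97M-V/def2-TZVP//B3LYP-D3(BJ)/def2-SVP in the gas phase that comes to 36.1 kcal/mol and a barrier in free energy (low modes after Grimme, 1 M) above the reactant at its lowest located minimum at ωB97M-V/def2-TZVP//B3LYP-D3(BJ)/def2-SVP in the gas phase that comes to 35.9 kcal/mol.

Is the lowest minimum of the reactant the only defensible zero? The path has a minimum of its own at the reactant end. That start yields a barrier in electronic energy above the minimum at the reactant end of the path at ωB97M-V/def2-TZVP//B3LYP-D3(BJ)/def2-SVP in the gas phase that comes to 38.7 kcal/mol.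

Where does the step lead? One answer is a reaction energy in electronic energy between the minima at the two ends of the path at B3LYP-D3(BJ)/def2-SVP in the gas phase that comes to 1.0 kcal/mol. The same two ends also bring a reaction energy in electronic energy between the minima at the two ends of the path at ωB97M-V/def2-TZVP//B3LYP-D3(BJ)/def2-SVP in the gas phase that comes to 2.7 kcal/mol. A further count gives a reaction energy in electronic energy between the separate, relaxed molecules of the two sides at ωB97M-V/def2-TZVP//B3LYP-D3(BJ)/def2-SVP in the gas phase that comes to 4.1 kcal/mol. The blind forecast of -8.0 kcal/mol for the reaction energy in electronic energy between the separate, relaxed molecules of the two sides at ωB97M-V/def2-TZVP//B3LYP-D3(BJ)/def2-SVP in the gas phase came out 12.1 kcal/mol too low.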